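The bonds to be made and broken in this case are named by the atom labels of the reaction as drawn, `C=C[C:4]#[N+:2][O-:7].N#CC[N:1]=[CH2:3]>>C=C[C:4]1=[N:2][O:7][CH2:3][N:1]1CC#N`. The step drawn here, read from left to right, is a 1,3-dipolar cycloaddition of a nitrile oxide to an imine. On the left stands the nitrile oxide `C=C[C:4]#[N+:2][O-:7]`, in which C4 is triple-bonded to N2, N2 bears the formal positive charge, and O7, joined to N2, bears the formal negative charge. Its partner is the imine `N#CC[N:1]=[CH2:3]`, with a double bond between N1 and the methylene carbon C3. On the right stands one neutral molecule, `C=C[C:4]1=[N:2][O:7][CH2:3][N:1]1CC#N`, which holds a five-membered ring of three heteroatoms and two carbons. Two new bonds appear there: C4-N1 forms between the carbon of the nitrile oxide and the imine nitrogen, and O7-C3 forms between the oxygen and the methylene carbon. No bond is lost outright. C4-N2 drops from a triple to a double bond, and N1-C3 drops to a single bond. Beyond the atoms of the ring, C4 carries a vinyl group, and N1 carries a cyanomethyl group, a methylene joined to a cyano group. C3 bears two hydrogens, while N2 and O7 bear no substituent. The geometries come from B3LYP-D3(BJ)/def2-SVP and stay the same at both levels; the comparison is of electronic energies in the gas phase; each reaction energy is taken between the separate, relaxed molecules of the two sides. The reaction energy of this step is -39.8 kcal/mol at M06-2X/def2-TZVP, -42.6 kcal/mol at ωB97M-V/def2-TZVP, a shift of -2.8 kcal/mol. Among the 74 steps counted for this class, the same change of level shifts the reaction energy by -2.8 kcal/mol in the median, by -3.5 kcal/mol to -1.8 kcal/mol in eight of ten; this step is among those counted and lies inside that span. On a further step of the class, its reaction energy at M06-2X/def2-TZVP less 2.8 kcal/mol stands for the one at ωB97M-V/def2-TZVP, usually to within 1.0 kcal/mol, that span's farthest reach from its median; the margin tells how well the one level can stand in for the other in this class, not how accurate either is. Worked on this step, -39.8 kcal/mol less 2.8 kcal/mol makes -42.6 kcal/mol: the value at ωB97M-V/def2-TZVP, to the tenth.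

How often such an estimate holds was counted on some computed cases of the class; for further cases it may hold less often.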